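`CC[C:9](C)=[C:6]=O.CC(C)[CH:1]=[C:8]=O`

Which bonds have to be made, and which have to give way, among C9, C6, C1 and C8 in `CC[C:9](C)=[C:6]=O.CC(C)[CH:1]=[C:8]=O>>CC[C@:9]1(C)[C:6](=O)[C@H:1](C(C)C)[C:8]1=O`?

The step drawn here, read from left to right, is a [2+2] cycloaddition of two ketenes to a cyclobutane-1,3-dione.

What are the two molecules on the left? `CC[C:9](C)=[C:6]=O` is a ketene with C6 as its central carbon, the one that carries the oxygen, and C9 as its outer carbon. `CC(C)[CH:1]=[C:8]=O` is a ketene too, with C8 as its central carbon and C1 as its outer carbon.

What sits at the outer carbons? C9 bears an ethyl group and a methyl group. C1 bears an isopropyl group and one hydrogen.

Which bonds are new on the right? C9-C8 forms, between the outer carbon of one ketene and the central carbon of the other. C6-C1 forms, between the remaining central carbon and the remaining outer carbon.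

Which bonds of the left side are gone? C9-C6 drops to a single bond, and C1-C8 drops to a single bond. Both were carbon-carbon double bonds of the ketenes, and no pair of bonded atoms comes apart.

What is the molecule on the right? `CC[C@:9]1(C)[C:6](=O)[C@H:1](C(C)C)[C:8]1=O` is a single molecule holding a four-membered ring. C6 and C8 stand opposite each other in that ring as its two ketone carbons. C9 and C1, the other opposite pair, are both drawn as stereocentres with a defined configuration.

Throughout this class two molecules become one; for both reaction energies the reactant side's energy is taken off the product side's: a difference between the separate, relaxed molecules of the two sides; the geometries, the harmonic frequencies and the energies all come from one level, B3LYP-D3(BJ)/def2-SVP in the gas phase. This step has an electronic reaction energy of -33.3 kcal/mol; with zero-point energy it stands at -29.8 kcal/mol: a correction of +3.5 kcal/mol. Every vibration keeps some energy even at absolute zero, its zero-point energy; where two molecules join, part of their translation and rotation turns into new vibrations, which add to the product side's zero-point energy. Leaving the class aside and counting all 22,029 computed steps in which two molecules become one, none larger than 28 non-hydrogen atoms, the median of the corrections is +4.5 kcal/mol and four in five fall between +3.4 kcal/mol and +5.6 kcal/mol; for a similar step of a class not counted here: add 4.5 kcal/mol to its electronic reaction energy; margin 1.1 kcal/mol. That count is mostly of cycloadditions, though, and a whole class of any kind can lie outside its margin. The 52 steps counted for this class have their median correction at +3.4 kcal/mol, and four in five of the corrections lie between +3.2 kcal/mol and +3.7 kcal/mol; the step told here stands inside that range. To estimate the reaction energy with zero-point energy of a further step of this class, add 3.4 kcal/mol to its electronic reaction energy and allow 0.3 kcal/mol, as far as that range reaches from the median; neither margin says how accurate a reaction energy is at this level: each measures the spread of the correction. Here the rule by the count of molecules yields -28.8 kcal/mol and the calculation -29.8 kcal/mol: a gap of 1.0 kcal/mol, inside that rule's margin of 1.1 kcal/mol. Worked with the class's median, -33.3 kcal/mol plus 3.4 kcal/mol comes to -29.9 kcal/mol, 0.1 kcal/mol from the computed -29.8 kcal/mol, inside the class's margin of 0.3 kcal/mol; the nearer estimate is the class's.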